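Look at the two reactants as they are drawn. One is `O=C[N:7]=[CH2:5]`: a methylene carbon, C5, doubly bonded to nitrogen N7, and N7 also carries a formyl group. The other is `C[CH2:3][CH2:4][OH:6]`: oxygen O6 holds hydrogen H6 and sits on the methylene carbon C4, which is bonded to the methylene carbon C3, and C3 carries a methyl group. The products are `[O:6]=[CH2:4]` and `C[CH2:3][CH2:5][NH:7]C=O`.

Which bonds have to change? Compare the two sides. C3-C5 forms and H6-N7 forms. C4-C3 breaks and O6-H6 breaks. C4-O6 rises to a double bond, which gives you the small carbonyl product, and C5-N7 drops to a single bond. Count the atoms involved: C5, N7, H6, O6, C4 and C3, so the reacting atoms close a ring of six at the saddle point.

What would you guess from the structures alone? A forecaster who saw no number tried exactly that. The forecaster reasoned that the formyl group on nitrogen should make C5 ready to accept the alkyl carbon. It thought that giving up an unactivated carbon-carbon single bond in the same motion as the bond from oxygen to hydrogen would be costly, and it expected the release of energy to give limited help. The forecaster therefore expected a high barrier. For the geometry, the forecaster argued that the polar bond from oxygen to hydrogen should let the hydrogen sit between O6 and N7 cheaply. It expected the carbon-carbon bond to be stretched yet to keep a good share of its bond order, so it guessed that the hydrogen transfer would be the more advanced of the two breaking bonds.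

Now the picture at the saddle point. The calculation gives lengths of 2.46 Å for C3-C5 and 1.14 Å for H6-N7 and 2.07 Å for C4-C3 and 1.40 Å for O6-H6 at the transition state. On the breaking carbon-carbon bond, the forecast of 2.00 Å for C4-C3 came out 0.07 Å too short, which counts as a hit. On the hydrogen leaving oxygen, the forecast of 1.25 Å for O6-H6 came out 0.15 Å too short, which counts as a hit.

How far has each bond come? A convention is needed here: charges are IAO charges and bond orders are Wiberg bond orders in the IAO basis, at B3LYP-D3(BJ)/def2-SVP on the data set's geometries. For the two new bonds the calculation finds that C3-C5 has made 31% of its change in bond order at the transition state, and H6-N7 has made 67% of its change in bond order. Put side by side, at the transition state, C3-C5 is less advanced than H6-N7. For the two breaking bonds, C4-C3 has made 50% of its change in bond order at the transition state, and O6-H6 has made 69% of its change in bond order. On the comparison of these two: the blind forecast that O6-H6 would be further along than C4-C3 at the transition state has the numbers leaning in its favour: they put O6-H6 ahead, though not by enough on every measure for a firm call. And the two bonds that only change order? The calculation shows C4-O6 with a bond order of 1.44 at the transition state and C5-N7 with a bond order of 1.47. Where does the saddle point stand between the two sides? By the calculation, the four forming and breaking bonds have made 54% of their change in bond order on average, and this is a central transition state.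

Does the alkyl carbon carry charge while it is held by both neighbours? The calculation puts -0.36 e on C3 at the transition state, next to 0.05 e on C4 and -0.04 e on C5.

Only now do you need energies, and here is how they are quoted: energies are given in electronic energy at B3LYP-D3/TZVP in the gas phase, unless something else is named, and a barrier is counted from the separate reactants, each as the data set optimised it on its own. The energies are the RGD1 data set's own, at B3LYP-D3/TZVP; the set assigned the saddle point to this reaction with a trained classifier and reports no path followed from it at a DFT level; bond orders and charges are ours, at B3LYP-D3(BJ)/def2-SVP on the data set's geometries. How high is the climb? The calculation gives a barrier of 58.7 kcal/mol in electronic energy at B3LYP-D3/TZVP in the gas phase (above the separate reactants, each as the data set optimised it on its own). Held against that number, the blind forecast of 46.0 kcal/mol for the barrier in electronic energy at B3LYP-D3/TZVP in the gas phase (above the separate reactants, each as the data set optimised it on its own) came out 12.7 kcal/mol too low. How do the two sides compare? The calculation gives a reaction energy of -18.0 kcal/mol in electronic energy at B3LYP-D3/TZVP in the gas phase (between the molecules of the two sides, each as the data set optimised it on its own). And the way back, with the two products as your reactants, has a 76.8 kcal/mol reverse barrier in electronic energy at B3LYP-D3/TZVP in the gas phase (above the separate products, each as the data set optimised it on its own).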